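Given the reaction `C[C:4]([CH:2]=[CH2:3])=[CH2:5].C/[N:6]=[CH:1]/C1OCCO1>>C[C:4]1=[CH:2][CH2:3][N:6](C)[C@H:1](C2OCCO2)[CH2:5]1`, how high is the barrier, how long are the two forming bonds at the transition state, and where on the path does that transition state stand?

The forecaster reasoned that the methyl group on C4 would enrich the terminal carbon C5 of its own double bond. As drawn, from left to right, this step is a hetero-Diels-Alder reaction of a diene with a heterodienophile. Partner A is `[CH2:3]=[CH:2][C:4](=[CH2:5])C`, which bears C2, C3, C4 and C5, and partner B is `C/[N:6]=[CH:1]/C1OCCO1`, which bears C1 and N6. As drawn, C4 carries a methyl group, C1 carries a cyclic acetal group and N6 carries a methyl group. Two bonds form, C5-C1 and C3-N6, and these close a six-membered ring. In that ring C4-C2 rises to a double bond, and C5-C4, C2-C3 and C1-N6 each drop to a single bond.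

The forecaster inferred that C5 would be the nucleophilic end of the diene. It reasoned that C5 would attack the electrophilic imine carbon C1 and that the electron-rich N6 would then bond to C3. The transition state should then be asynchronous, with C5-C1 the more developed bond and C3-N6 the longer one. The forecaster argued that neutral imines without activation were sluggish dienophiles. Without acid catalysis in the gas phase it expected a barrier above that of a carbon-carbon dienophile. The forecaster judged that the new bonds would still be long and that the product ring would be unfinished at the saddle point. It concluded that the bond formation already present at C5-C1 would make this transition state central.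

The calculation now takes these questions in turn, beginning with the form of the path. The path runs in one stage. The saddle point on that path has a single imaginary frequency of 483i cm-1. Both new bonds take part in this motion. C5-C1 makes up 54% of the stretching of the two forming bonds in the imaginary mode, and C3-N6 makes up 46% of the stretching of the two forming bonds in the imaginary mode.

The lengths are the next concern. For the new carbon-carbon bond, the calculation has C5-C1 at 1.54 Å at the product end of the path and C5-C1 at 2.12 Å at the transition state. The forecast of 2.15 Å for C5-C1 proved 0.03 Å too long, which counts as a hit. On the side of the nitrogen, the optimised structures have C3-N6 at 1.46 Å at the product end of the path and C3-N6 at 2.15 Å at the transition state. The forecast of 2.55 Å for C3-N6 proved 0.40 Å too long.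

The frontier orbitals of the separate molecules are the next thing to read. Partner A has the HOMO of partner A at -6.4 eV at B3LYP-D3(BJ)/def2-SVP and the LUMO of partner A at -0.7 eV at B3LYP-D3(BJ)/def2-SVP. Partner B has the HOMO of partner B at -6.7 eV at B3LYP-D3(BJ)/def2-SVP and the LUMO of partner B at -0.5 eV at B3LYP-D3(BJ)/def2-SVP. The gap from the HOMO of partner A to the LUMO of partner B at B3LYP-D3(BJ)/def2-SVP, 5.9 eV, and the gap from the HOMO of partner B to the LUMO of partner A at B3LYP-D3(BJ)/def2-SVP, 6.0 eV, are about the same.

How far have the bonds come at the saddle point? By bond order is meant the Wiberg bond order in the IAO basis, by charge the IAO charge, at B3LYP-D3(BJ)/def2-SVP. The optimised saddle point shows C5-C1 with a bond order of 0.42 at the transition state and C3-N6 with a bond order of 0.36. In the four-carbon unit of partner A, the computed structure shows C4-C2 with a bond order of 1.36, C5-C4 with a bond order of 1.42 and C2-C3 with a bond order of 1.52. Partner B has C1-N6 with a bond order of 1.48. Against the two ends of the path, C5-C1 has made 42% of its change in bond order, and C3-N6 has made 37% of its change in bond order. The two forming bonds have made 40% of their change in bond order on average. On the position of the saddle point along the path, the blind forecast that the transition state would be central does not hold: this is an early transition state.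

Height remains, and with it the energy of the whole step. Here the level is ωB97M-V/def2-TZVP//B3LYP-D3(BJ)/def2-SVP in the gas phase, energies are told in electronic energy and a barrier is measured from the separated molecules, save where something else is named. This step's numbers are for its endo transition state, which lies above the exo one. From one side of the step to the other, the calculation gives a -35.6 kcal/mol reaction energy at ωB97M-V/def2-TZVP//B3LYP-D3(BJ)/def2-SVP in the gas phase, in electronic energy, between the separate, relaxed molecules of the two sides. What of a surrounding medium? The barrier, counted from the separated molecules, rises by 1.8 kcal/mol on the way from the gas phase into the SMD (solvation model based on density) continuum model of acetonitrile, at B3LYP-D3(BJ)/def2-SVP, in electronic energy. The barrier, counted from the separated molecules, moves by 0.9 kcal/mol on the way from the gas phase into the SMD (solvation model based on density) continuum model of toluene, at B3LYP-D3(BJ)/def2-SVP, in electronic energy: the two values count as about the same. For the climb to the saddle point, five levels are on hand. On the geometries optimised at B3LYP-D3(BJ)/def2-SVP, the saddle point's and those of the minima on both sides, the barrier in electronic energy above the separated molecules in the gas phase comes to 17.0 kcal/mol at B3LYP-D3(BJ)/def2-SVP, 23.5 kcal/mol at B3LYP-D3(BJ)/def2-TZVP, 22.0 kcal/mol at M06-2X/6-311+G(d,p), 20.6 kcal/mol at PBE0-D3(BJ)/def2-TZVP and 25.2 kcal/mol at ωB97M-V/def2-TZVP. The blind forecast of 28.0 kcal/mol for the barrier in electronic energy above the separated molecules at ωB97M-V/def2-TZVP//B3LYP-D3(BJ)/def2-SVP in the gas phase proved 2.8 kcal/mol too high.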